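`CC(C)/[CH:9]=[S+:6]/[O-:4].COC(OC)[C:2]#[CH:7]`

An isopropyl group and a hydrogen sit on C9 of the sulfine, and a dimethoxymethyl group sits on C2 of the alkyne, in the reaction `CC(C)/[CH:9]=[S+:6]/[O-:4].COC(OC)[C:2]#[CH:7]>>COC(OC)[C:2]1=[CH:7][C@H:9](C(C)C)[S:6][O:4]1`. The step drawn here, read from left to right, is a 1,3-dipolar cycloaddition of a sulfine (a thiocarbonyl oxide) to an alkyne. The sulfine `CC(C)/[CH:9]=[S+:6]/[O-:4]` is a chain of three atoms: C9 is double-bonded to S6, and S6 is joined to O4. As drawn, S6 carries a formal positive charge and O4 a formal negative charge, and the molecule is neutral overall. C9 is the carbon end of this chain, O4 is its oxygen end, and S6 stands between them with no substituent of its own. The alkyne `COC(OC)[C:2]#[CH:7]` is terminal: C7 bears a hydrogen, and C2 bears the dimethoxymethyl group, whose carbon carries two methoxy groups and a hydrogen. A triple bond joins C2 and C7. Two bonds form in this step: the new bond C9-C7 links the carbon end of the sulfine to the terminal alkyne carbon, and the new bond O4-C2 links the oxygen end to the alkyne carbon that bears the dimethoxymethyl group. C9-S6 drops to a single bond, and C7-C2 is a double bond in the product. At the saddle point the reacting atoms C2, C7, C9, S6 and O4 form a ring of five atoms. The product `COC(OC)[C:2]1=[CH:7][C@H:9](C(C)C)[S:6][O:4]1` contains a new ring with an unsaturated carbon pair and a sulfur-oxygen link; it bears no formal charges, and C9 is now a stereocentre that bears the isopropyl group and a hydrogen. Both barriers are electronic energies in the gas phase, counted from the separated molecules, on geometries from B3LYP-D3(BJ)/def2-SVP. From M06-2X/def2-TZVP to ωB97M-V/def2-TZVP this step's barrier goes from 20.7 kcal/mol to 20.3 kcal/mol: by -0.4 kcal/mol. Over 511 steps of the class, computed alike, that change has a median of -0.5 kcal/mol; its middle eight tenths run from -1.1 kcal/mol to +0.2 kcal/mol: this step lies inside that span. Between M06-2X/def2-TZVP and ωB97M-V/def2-TZVP the class's median move is small, -0.5 kcal/mol: on a next step of this class computed alike it is the allowance that counts: 0.7 kcal/mol around the barrier at M06-2X/def2-TZVP with the median added, as in eight of ten or more of these steps. Held against this step: the sum, 20.2 kcal/mol, lies 0.1 kcal/mol from the barrier at ωB97M-V/def2-TZVP, 20.3 kcal/mol: inside the allowance.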